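`Cl[C:9]1=[CH:8]C[CH:5]=[CH:3]1.C[CH:6]=[O:4]`

Bonds to make here are C8-C6 and C5-O4, in `Cl[C:9]1=[CH:8]C[CH:5]=[CH:3]1.C[CH:6]=[O:4]>>C[C@H:6]1[C@@H:8]2C[C@@H:5]([CH:3]=[C:9]2Cl)[O:4]1`. As drawn, from left to right, this step is a hetero-Diels-Alder reaction of a diene with a heterodienophile.

The diene is `Cl[C:9]1=[CH:8]C[CH:5]=[CH:3]1`, a five-membered carbon ring with two drawn double bonds, one between C9 and C8, the other between C3 and C5. The fifth ring atom is an unlabelled methylene carbon joined to C8 and C5. C8 and C5 are the ends of the diene; C9 and C3 are its inner carbons, linked to each other by a single bond. Chlorine sits on C9, while C8, C3 and C5 each carry one hydrogen. The heterodienophile is `C[CH:6]=[O:4]`, acetaldehyde: C6 carries a methyl group and a hydrogen, and its double bond goes to O4.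

The pairing is set by the labels: C8, the ring neighbour of the chlorine-bearing carbon, bonds to the aldehyde carbon C6, and C5 bonds to the oxygen O4. No bond breaks outright, and no atom leaves either molecule. C8-C9 drops to a single bond, C3-C5 drops to a single bond, and C6-O4 drops to a single bond, while C9-C3 rises to a double bond. The transition state is endo, and at it the reacting atoms form a ring of six atoms.

In the product `C[C@@H:6]1[O:4][C@@H:5]2[CH:3]=[C:9](Cl)[C@H:8]1C2`, C8 and C5 are bridged three ways: by the methylene carbon, by C9 and C3, which now share the one double bond with chlorine still on C9, and by C6 and O4. C6 now bears its methyl group, its hydrogen, O4 and C8.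

Barriers from the separated molecules, in electronic energy, in the gas phase, on geometries optimised at B3LYP-D3(BJ)/def2-SVP. At B3LYP-D3(BJ)/def2-SVP this step's barrier is 16.1 kcal/mol, at B3LYP-D3(BJ)/def2-TZVP 20.2 kcal/mol: a move by +4.1 kcal/mol. Eight of ten of the 638 steps of its class computed alike show a move between +3.0 kcal/mol and +4.9 kcal/mol, with a median of +3.9 kcal/mol: this step lies inside that span. A next step of this class computed alike: its barrier at B3LYP-D3(BJ)/def2-SVP plus the class's median, give or take 1.0 kcal/mol, is what to expect at B3LYP-D3(BJ)/def2-TZVP: it held in eight of ten or more of these steps. For this step too the sum came within the allowance: 20.0 kcal/mol, 0.2 kcal/mol from its barrier at B3LYP-D3(BJ)/def2-TZVP.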